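What does the drawing put around the reacting atoms? The step as drawn is `Cc1cccc[n:3]1.C=CC[CH2:7][Br:4]>>C=CC[CH2:7][n+:3]1ccccc1C.[Br-:4]`. N3 is the ring nitrogen of `Cc1cccc[n:3]1`, and a methyl group sits on the ring carbon right next to it. C7 is a methylene carbon of `C=CC[CH2:7][Br:4]`: it bears Br4 on one side and, on the other, a chain of three further carbons that ends in a carbon-carbon double bond. Which bonds must change? N3-C7 forms and C7-Br4 breaks. Br4 leaves as bromide, `[Br-]`, and N3 carries the positive formal charge in `C=CCC[n+]1ccccc1C`. As drawn, from left to right, this step is a Menshutkin-type alkylation of an azine at nitrogen by an alkyl halide.

From these structures alone, what would one expect? The forecaster pictured one concerted displacement with a single transition state. It reasoned that charge would separate along the way and that the polar medium would help bromide depart. The forecaster judged the double bond too far from C7 to conjugate with it, and C7 should then behave like a plain primary carbon. The forecaster reasoned that the methyl group beside N3 would stand in the way of C7 and add to the barrier. The forecaster expected C7-Br4 to change earlier than N3-C7, because stretching that bond should cost little while the incoming nitrogen would meet repulsion. The forecaster judged that the transition state should be central.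

What exactly is being counted? Energies are given in electronic energy at B3LYP-D3(BJ)/ma-def2-SVP (with p functions on hydrogen) in a conductor-like polarizable continuum model of acetonitrile, unless something else is named, and a barrier is counted from the complex of the two partners; the geometries were optimised in that medium too. Charges are IAO charges and bond orders are Wiberg bond orders in the IAO basis.

Where do N3-C7 and C7-Br4 stand near the start of the stretch? At 4% of the stretch of the path in which the bonds change the electronic energy at B3LYP-D3(BJ)/ma-def2-SVP (with p functions on hydrogen) in a conductor-like polarizable continuum model of acetonitrile is 7.5 kcal/mol above the complex of the two partners, with N3-C7 at 2.62 Å (bond order 0.05), C7-Br4 at 2.11 Å (0.87).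

Where along that stretch does the saddle point sit? The transition state lies at 41% of the stretch of the path in which the bonds change. The blind forecast that the transition state would be central does not hold: judged by how far the bond changes have come at the transition state, 39% on average (under 40% early, over 60% late), the transition state is early; the per cent of the stretch says where it lies on the way, which is another measure.

How high is the pass? The calculation gives a 19.4 kcal/mol barrier in electronic energy above the complex of the two partners at ωB97M-V/def2-TZVP//B3LYP-D3(BJ)/ma-def2-SVP (with p functions on hydrogen) in a conductor-like polarizable continuum model of acetonitrile, and beside it stands a 14.7 kcal/mol barrier in electronic energy above the complex of the two partners at B3LYP-D3(BJ)/ma-def2-SVP (with p functions on hydrogen) in a conductor-like polarizable continuum model of acetonitrile. The blind forecast of 24.0 kcal/mol for the barrier in electronic energy above the complex of the two partners at B3LYP-D3(BJ)/ma-def2-SVP (with p functions on hydrogen) in a conductor-like polarizable continuum model of acetonitrile lies 9.3 kcal/mol over the calculated value.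

On the sequence of the two bonds, the blind forecast that C7-Br4 would change before N3-C7 along the path has the numbers leaning for it: the bond orders on either side of the transition state put C7-Br4 ahead, though the lead is not large enough on every measure for a firm call. How many stages does the path have? The forecast that the path would run in one stage holds: the path runs in one stage.

What remains of C7-Br4 past the transition state? At 76% of the stretch of the path in which the bonds change the electronic energy at B3LYP-D3(BJ)/ma-def2-SVP (with p functions on hydrogen) in a conductor-like polarizable continuum model of acetonitrile is 3.3 kcal/mol above the complex of the two partners, with N3-C7 at 1.87 Å (bond order 0.68), C7-Br4 at 2.81 Å (0.12). The point at 76% of that stretch is not the path's end: its energy stands 28.9 kcal/mol above the minimum at the product end of the path. The step has a reaction energy of -25.6 kcal/mol in electronic energy between the minima at the two ends of the path at B3LYP-D3(BJ)/ma-def2-SVP (with p functions on hydrogen) in a conductor-like polarizable continuum model of acetonitrile.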